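In the reaction `FC(F)(F)[C:1]([CH:8]=[CH2:4])=[O:7].C1C[CH:2]=[CH:9]O1>>FC(F)(F)[C:1]1=[CH:8][CH2:4][C@H:2]2CCO[C@H:9]2[O:7]1`, the trifluoromethyl group sits directly on C1, the carbonyl carbon of the open-chain reactant; C1 also carries the carbonyl oxygen O7 and a vinyl group whose inner carbon is C8 and whose methylene end is C4. The other reactant is a five-membered ring with one oxygen and one double bond, between C2 and C9; C9 bears the ring oxygen directly, and C2 bears a ring methylene group. As drawn, from left to right, this step is a hetero-Diels-Alder reaction of a heterodiene with an alkene. The heterodiene is the chain of four atoms O7, C1, C8 and C4, and the alkene is the ring's double bond. Two bonds form: C4-C2 joins the methylene end to the ring carbon that bears the methylene group, and O7-C9 joins the carbonyl oxygen to the ring carbon that bears the ring oxygen. C1-O7, C4-C8 and C2-C9 each drop to a single bond, while C8-C1 rises to a double bond. The product holds a new six-membered ring of one oxygen and five carbons, which shares C2-C9 with the original five-membered ring; C9 now bears two oxygens, O7 and the ring oxygen, and C2 bears C4. B3LYP-D3(BJ)/def2-SVP for energies, geometries and harmonic frequencies alike, ideal gases at 298.15 K and 1 atm each; in this class two molecules meet at the saddle point, and barriers count from the separated molecules. To reach a free energy of activation the electronic barrier is corrected for zero-point energy, for thermal enthalpy and, through minus the temperature times its change, for entropy. This step's barrier goes from 4.9 kcal/mol in electronic energy to 20.3 kcal/mol in free energy: by +15.4 kcal/mol. +14.3 kcal/mol is the entropy term by itself: where two molecules moved and turned freely, one unit does so at the saddle point, and the rest has become vibration. The class is counted over 153 steps: their median correction is +14.6 kcal/mol, and four in five of them fall between +13.8 kcal/mol and +15.5 kcal/mol; the step told here lies inside that range. The rule to carry over: electronic barrier plus 14.6 kcal/mol gives the barrier in free energy, within 0.9 kcal/mol for at least four in five counted steps. 4.9 kcal/mol plus 14.6 kcal/mol makes 19.5 kcal/mol; computed: 20.3 kcal/mol; the gap, 0.8 kcal/mol, lies inside the margin. On the same geometries the more reliable ωB97M-V/def2-TZVP gives this step an electronic barrier of 12.5 kcal/mol.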